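The forecaster could see the two structures, the bonds that change, the level, the medium and what was asked. The numbers of the calculation stayed hidden from it. The step as drawn is `C[S:6]Cc1ccco1.[CH3:4][Br:9]>>C[S@+:6](Cc1ccco1)[CH3:4].[Br-:9]`.

The step drawn here, read from left to right, is a bimolecular alkylation of a sulfide by an alkyl halide to a sulfonium salt.

Partner A is `C[S:6]Cc1ccco1`, which bears S6, and partner B is `[CH3:4][Br:9]`, which bears C4 and Br9. Partner A has a five-membered ring holding one oxygen. S6 bears a methyl group and a methylene group that links it to that ring. C4 is the methyl carbon of partner B and carries Br9. The bond S6-C4 forms and C4-Br9 breaks, which leaves a positive sulfur and a bromide anion on the right of the arrow.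

What could be reasoned from the drawing alone? The forecaster reasoned that the methylene group would keep the ring out of conjugation with the sulfur lone pairs. It thought that the ring would act as a mildly electron-withdrawing substituent. It judged that the sulfur would remain a soft and effective nucleophile. It expected partner B to be an excellent electrophile with a good leaving group. The forecaster pictured a transition state with the forming bond stretched well beyond its final length and the breaking bond stretched well beyond its starting length. It concluded that both bonds would be elongated by a comparable fraction, which would put the transition state in the centre of the path. The forecaster guessed a figure for each bond and a figure for the barrier above the complex of the two partners.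

How many stages does the path have? The path has a single stage.

How long is the forming bond? On the product side the calculation has S6-C4 measuring 1.81 Å at the product end of the path. The optimised structure has S6-C4 measuring 2.43 Å at the transition state. The forecast of 2.35 Å for S6-C4 came out 0.08 Å too short, which counts as a hit.

And the breaking bond? The path opens with C4-Br9 measuring 1.97 Å at the reactant end of the path. The same optimised structure has C4-Br9 measuring 2.46 Å at the transition state. The forecast of 2.45 Å for C4-Br9 came out 0.01 Å too short, which counts as a hit.

Next comes the look of the transition state. By bond order is meant the Wiberg bond order in the IAO basis, at B3LYP-D3(BJ)/ma-def2-SVP (with p functions on hydrogen). The forming bond shows an S6-C4 bond order of 0.42 at the transition state, and the breaking bond shows a C4-Br9 bond order of 0.49. S6-C4 stands at 42% of its change in bond order. C4-Br9 stands at 51% of its change in bond order. On average the two forming and breaking bonds stand at 46% of their change in bond order, and the computed structure has a synchronicity of 0.90 at the transition state. The blind forecast that the transition state would be central holds: the transition state is central.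

Which pairing of frontier orbitals has the narrower gap? The gap from the HOMO of partner B to the LUMO of partner A at B3LYP-D3(BJ)/ma-def2-SVP (with p functions on hydrogen), 7.3 eV, is larger than the gap from the HOMO of partner A to the LUMO of partner B at B3LYP-D3(BJ)/ma-def2-SVP (with p functions on hydrogen), 5.7 eV.

How much energy does the step involve? What follows is electronic energy at ωB97M-V/def2-TZVP on geometries from B3LYP-D3(BJ)/ma-def2-SVP (with p functions on hydrogen) in a conductor-like polarizable continuum model of acetonitrile wherever nothing else is named, with each barrier counted from the complex of the two partners; the geometries were optimised in that medium too. Across the whole path the calculation arrives at a reaction energy of -9.1 kcal/mol in electronic energy between the minima at the two ends of the path at ωB97M-V/def2-TZVP//B3LYP-D3(BJ)/ma-def2-SVP (with p functions on hydrogen) in a conductor-like polarizable continuum model of acetonitrile.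

What does each partner contribute to the climb? Here the reference is the separated molecules, with a 10.3 kcal/mol barrier in electronic energy above the separated molecules at B3LYP-D3(BJ)/ma-def2-SVP (with p functions on hydrogen) in a conductor-like polarizable continuum model of acetonitrile. The 0.4 kcal/mol of electronic energy to distort partner A, the 21.8 kcal/mol of electronic energy to distort partner B and the electronic interaction energy of -11.9 kcal/mol between them add up to the barrier of 10.3 kcal/mol in electronic energy above the separated molecules at B3LYP-D3(BJ)/ma-def2-SVP (with p functions on hydrogen) in a conductor-like polarizable continuum model of acetonitrile. The electronic distortion energy of partner B at B3LYP-D3(BJ)/ma-def2-SVP (with p functions on hydrogen) in a conductor-like polarizable continuum model of acetonitrile, 21.8 kcal/mol, is larger than that of partner A, 0.4 kcal/mol.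

How high is the barrier from the complex? Counted from there, the computed climb is a 19.8 kcal/mol barrier in electronic energy above the complex of the two partners at ωB97M-V/def2-TZVP//B3LYP-D3(BJ)/ma-def2-SVP (with p functions on hydrogen) in a conductor-like polarizable continuum model of acetonitrile. The blind forecast of 20.5 kcal/mol for the barrier in electronic energy above the complex of the two partners at ωB97M-V/def2-TZVP//B3LYP-D3(BJ)/ma-def2-SVP (with p functions on hydrogen) in a conductor-like polarizable continuum model of acetonitrile came out 0.7 kcal/mol too high, which counts as a hit.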